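`c1cc([C@@H:3]([C:6]#[CH:1])[O:5][CH:4]=[CH2:2])co1`

C2-C1 has to be made and O5-C3 has to be broken, and both atom pairs can be found in the labelled reaction: `c1cc([C@@H:3]([C:6]#[CH:1])[O:5][CH:4]=[CH2:2])co1>>c1cc([CH:3]=[C:6]=[CH:1][CH2:2][CH:4]=[O:5])co1`. Reading the left side the way a chemist reads a substrate before planning a job, the reactant is an ether. Its oxygen, O5, carries two carbon groups. On one side sits a vinyl group: C4 is bound to O5 and double-bonded to the terminal methylene carbon C2. On the other side sits C3, a carbon with one hydrogen, drawn with a defined configuration. Besides O5 and that hydrogen, C3 holds a furan ring and an ethynyl group, whose inner carbon C6 is triple-bonded to the terminal carbon C1, and C1 bears one hydrogen. The furan is a ring of five atoms, one of them oxygen. It is joined to C3 through one of the two ring carbons that do not touch the ring oxygen.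

As drawn, from left to right, this step is a propargyl Claisen-type [3,3]-sigmatropic rearrangement to an allene.

The chain to keep an eye on runs C2, C4, O5, C3, C6, C1, an open chain of six atoms with the vinyl double bond at one end and the triple bond at the other. The furan ring on C3 is the one substituent on this chain apart from hydrogen. C2-C1 is the new bond, and it joins the two ends of the chain. O5-C3 breaks in the middle of it. C4-O5 rises to a double bond, and C4 keeps its hydrogen, which gives an aldehyde group. C2-C4 drops to a single bond, and C2 is now a methylene group standing between C4 and C1. C3-C6 rises to a double bond, and C6-C1 drops from a triple to a double bond. So C3, C6 and C1 make up an allene in the product, with the furan ring and a hydrogen on C3, and a hydrogen and the new side chain on C1. The furan ring stands on C3 on both sides of the reaction, and the product is drawn with no configuration mark. At the saddle point the reacting atoms form a ring of six atoms.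

Counted from the minimum at the reactant end of the path, the energies are electronic, at B3LYP-D3(BJ)/def2-SVP in the gas phase; how far a bond has come is measured by the share made of its change in Wiberg bond order from end to end of the path. 22.7 kcal/mol is the barrier, -29.4 kcal/mol the reaction energy. At the saddle point C2-C1 measures 2.43 Å (bond order 0.23) and O5-C3 measures 1.90 Å (bond order 0.44). 38%: so far, on the mean, the two forming and breaking bonds have come at the saddle point; over 120 steps of the class, computed alike, the median is 38%, and the middle eight tenths run from 32% to 41%: this step lies inside that span. Halved at the median of their reaction energies, -24.9 kcal/mol, these steps show a median of 37% at the saddle points of the more downhill half and of 40% in the other half: in this class the bonds have come less far at the saddle points of the more downhill steps; this step is of the more downhill half. Three classes, computed alike and ordered by their median reaction energies, each with that median and, behind it, the median of how far the bonds have come at its saddle points: a loss of carbon dioxide from a dioxazolone to an isocyanate (the Lossen type), 65 steps: -46.0 kcal/mol, 45%; this step's class, 120 steps: -24.9 kcal/mol, 38%; a [1,5]-sigmatropic hydrogen shift, 508 steps: -3.4 kcal/mol, 49%. Eight of ten or more of the steps of this step's class keep within 6 points of its median; allow for as much on a next step of the class; less far the more downhill that next step is.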